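The groups on the reacting atoms can be read off the step as drawn: `C1[C@](C(=O)C(C)(CC1)C)(C)c1cc(c(C(C)C)cc1[CH:6]=[O:2])O.[OH:3][C:1]([C@@H]1CCC[N:11]1[C:10]1CCCC[CH:9]=1)=O>>C1CC[C@@](C)(C(=O)C1(C)C)c1cc(c(cc1[C@H:6]([OH:2])[C@@H:9]1/[C:10](=[N+:11]2\[C@H]([C:1](=O)[O-:3])CCC2)CCCC1)C(C)C)O`. C6 is an aldehyde carbon, double-bonded to O2 and attached to a benzene ring. The ring carbon next to it carries a quaternary carbon of a cyclohexanone, and a hydroxyl group stands para to the ring carbon that bears C6. C9 carries one hydrogen and is double-bonded to C10. C10 bears N11, the proline nitrogen. On the proline ring, C1 is the carbon of the carboxylic acid, and O3 holds H3.

Which bonds change? C6-C9 and O2-H3 form, and H3-O3 breaks. C10-C9 falls to a single bond, C6-O2 becomes single, and N11-C10 becomes a double bond. The product carries a positive charge on N11 and a negative charge on O3.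

What happens here is an addition of a proline enamine to an aldehyde.

What barrier should the structures give? The forecaster reasoned that the aldehyde on its electron-rich ring should be a tempered electrophile. It thought that the neighbouring ketone-bearing substituent would hinder the approach. The forecaster reasoned that charge separation should be poorly supported in the gas phase and should raise the saddle point. The forecaster argued that dispersion attraction and the contact of the acid with O2 should bind the two partners strongly. The forecaster concluded that these effects should nearly cancel the intrinsic barrier.

And the energy of the reaction? The forecaster reasoned that the new carbon-carbon bond should pay for the lost carbonyl pi bond. It expected the lost conjugation and a zwitterion in the gas phase to cost energy. The forecaster thought that close ion pairing, a hydrogen-to-carboxylate contact and dispersion would recover much of that cost. The forecaster concluded that the reaction should be exothermic.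

How high is the saddle point?

The zero is the separated molecules, with gas-phase electronic energy, unless said otherwise. Behind both geometries and energies stands the neural network potential OrbMol v2.

The saddle point stands at a 6.3 kcal/mol barrier above the separate molecules, in electronic energy. The blind forecast of 5.0 kcal/mol for the barrier in electronic energy above the isolated molecules was 1.3 kcal/mol too low. The path started from a single initial conformer.

What does the kind of energy do to this figure? The treatment of low modes after Grimme gives each vibration an entropy between that of a harmonic oscillator and that of a free rotor, the softer the vibration, the closer to the rotor, while zero-point energy and enthalpy stay harmonic. Free energy (low modes after Grimme, 1 atm and 298 K) in place of electronic energy lifts the barrier from the separate molecules by 15.4 kcal/mol. The saddle point now stands at a 21.7 kcal/mol barrier above the separated molecules, in free energy.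

Where does the count begin? The two partners can be taken apart, or bound to each other. The electronic barrier is 14.2 kcal/mol higher from the complex of both partners than from the isolated molecules. On that second zero the computation gives a 20.5 kcal/mol barrier above the complex of both partners, in electronic energy. Its counterpart is a 20.5 kcal/mol barrier above the two partners' complex, in free energy.

Where does the step lead? The computation returns a reaction energy that comes to 3.0 kcal/mol between the minima at either end (from the complex, not from the separated molecules), in electronic energy. Beside it stands a reaction energy that comes to -11.2 kcal/mol between the isolated, relaxed molecules of both sides, in electronic energy. The blind forecast of -8.0 kcal/mol for the reaction energy in electronic energy between the separate, relaxed molecules of the two sides turned out 3.2 kcal/mol too high. The potential was trained to match ωB97M-V in def2-TZVPD. The energy of the saddle point was lowered by three tenths of a kcal/mol, to match DFT on similar steps. Electronic energies hold no zero-point energy, and a hydrogen moves in this step.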